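The reactant `c1[n:2][n:5][cH:6][cH:8][cH:7]1` is a six-membered ring with two adjacent nitrogen atoms, N2 and N5. C6 is bonded to N5 and to C8, and it carries one hydrogen of its own. C8 carries H8 and has C7 as its other ring neighbour. N5 itself bears no hydrogen.

What has to change to reach `C1=[N:2][N-:5][CH2:6][C+:8]=[CH:7]1`? H8 moves from C8 to the neighbouring carbon: C8-H8 breaks and C6-H8 forms. C6 then holds two hydrogens and has four single bonds. As drawn, C8 is left with a formal positive charge and N5 with a formal negative charge, and the ring stays closed.

What do the reacting atoms look like at the saddle point? H8 bridges two carbons that are already bonded to each other, so H8, C6 and C8 form a ring of three atoms there.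

On which structures do the energies stand? The saddle point and the minima on both sides of it were optimised at B3LYP-D3(BJ)/def2-SVP in the gas phase, and the other levels are single points on those structures. As for the convention, barriers are counted from the minimum at the reactant end of the path; unless something else is named they are given in electronic energy, in the gas phase, at B3LYP-D3(BJ)/def2-SVP.

How high is the climb at the level of the optimisation? The calculation gives a barrier of 96.0 kcal/mol in electronic energy above the minimum at the reactant end of the path at B3LYP-D3(BJ)/def2-SVP in the gas phase.

What does the barrier come to once the dispersion term is left out? The calculation gives a barrier of 95.9 kcal/mol in electronic energy above the minimum at the reactant end of the path at B3LYP/def2-SVP//B3LYP-D3(BJ)/def2-SVP in the gas phase.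

What does the third level give for the barrier? Here the calculation gives a barrier of 97.0 kcal/mol in electronic energy above the minimum at the reactant end of the path at ωB97M-V/def2-TZVP//B3LYP-D3(BJ)/def2-SVP in the gas phase.

Where does the product end of the path lie? At the level of the optimisation the calculation gives a reaction energy in electronic energy between the minima at the two ends of the path at B3LYP-D3(BJ)/def2-SVP in the gas phase that comes to 81.3 kcal/mol. With the dispersion term left out it gives a reaction energy in electronic energy between the minima at the two ends of the path at B3LYP/def2-SVP//B3LYP-D3(BJ)/def2-SVP in the gas phase that comes to 81.3 kcal/mol. The third level gives a reaction energy in electronic energy between the minima at the two ends of the path at ωB97M-V/def2-TZVP//B3LYP-D3(BJ)/def2-SVP in the gas phase that comes to 85.3 kcal/mol.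

How much of the barrier hangs on the dispersion term? The calculation finds that at B3LYP-D3(BJ)/def2-SVP, in electronic energy, the D3(BJ) dispersion term moves the barrier, counted from the minimum at the reactant end of the path, by 0.1 kcal/mol, which counts as about the same.

How does the barrier respond to the change to the third level? The calculation finds that going from B3LYP-D3(BJ)/def2-SVP to ωB97M-V/def2-TZVP//B3LYP-D3(BJ)/def2-SVP, in electronic energy in the gas phase, moves the barrier, counted from the minimum at the reactant end of the path, by 1.0 kcal/mol, which counts as about the same.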